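What changes, bond by bond, when this ketene meets this alkyne?

Begin with the drawing and the groups on its reacting atoms: `Fc1ccccc1[C:7]([CH:6]=[C:1]=[O:3])=[O:9].C[C:5]#[CH:10]>>C[c:5]1[o:9][c:7](-c2ccccc2F)[cH:6][c:1](=[O:3])[cH:10]1`.

The step drawn here, read from left to right, is a [4+2] cycloaddition of an alpha-oxoketene with an alkyne to a 4H-pyran-4-one.

The molecule on the left is the alpha-oxoketene. Its carbonyl carbon C7 carries O9 through a double bond, a phenyl ring with a fluorine at the ortho position, and C6. C6 bears one hydrogen and is doubly bonded to C1, and C1 in turn is doubly bonded to O3. C1 carries no further group.

The partner is propyne, whose triple bond joins C5 and C10. C5 carries the methyl group and C10 carries one hydrogen.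

On the right stands one molecule, with a six-membered ring of one oxygen and five carbons. Two new bonds close that ring. O9-C5 forms between the carbonyl oxygen of the ketene partner and the methyl-bearing alkyne carbon. C1-C10 forms between the ketene carbon that holds O3 and the hydrogen-bearing alkyne carbon.

No pair of atoms loses its bond altogether; the old bonds change in order. O9-C7 drops to a single bond, and C6-C1 drops to a single bond. C7-C6 rises to a double bond. C5-C10, a triple bond in the alkyne, is a double bond in the ring.

In the product, O9 has C7 with its fluorinated phenyl ring on one side and C5 with its methyl group on the other. C1 is the ring's carbonyl carbon, flanked by C6 and C10.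

Both levels are run on one set of geometries, from B3LYP-D3(BJ)/def2-SVP; all energies are electronic energies in the gas phase; each reaction energy is taken between the separate, relaxed molecules of the two sides.

The reaction energy of this step is -62.6 kcal/mol at B3LYP-D3(BJ)/def2-SVP, -56.6 kcal/mol at ωB97M-V/def2-TZVP: the reaction energy shifts by +6.0 kcal/mol.

Over 277 counted steps of this class, the median shift is +6.0 kcal/mol and eight of ten fall between +4.5 kcal/mol and +7.2 kcal/mol; among those counted, this step lies inside that span.

With a further step of this class in hand, its reaction energy at B3LYP-D3(BJ)/def2-SVP plus 6.0 kcal/mol stands for the one at ωB97M-V/def2-TZVP, allowing 1.5 kcal/mol, that span's farthest reach from its median; what the margin covers is the shift's spread among the counted steps, not the error of either level.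

On this step -62.6 kcal/mol plus 6.0 kcal/mol gives -56.6 kcal/mol, which is the value computed at ωB97M-V/def2-TZVP to the tenth.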